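Two methyl groups, a trifluoroacetyl group and a pyridine ring sit on or next to the reacting atoms of the step drawn as `C/[N:3]=[N+:6](\C)[N-:7]C(=O)C(F)(F)F.c1cc([C:5]#[CH:2])ccn1>>C[N:3]1[N:6](C)[N:7](C(=O)C(F)(F)F)[C:5](c2ccncc2)=[CH:2]1`. The step drawn here, read from left to right, is a 1,3-dipolar cycloaddition of an azimine to an alkyne. The azimine is an open chain of three nitrogen atoms, N3, N6 and N7. N3 carries a methyl group and is joined by a double bond to N6. N6 carries the second methyl group and the formal positive charge, and a single bond joins it to N7. N7 carries the formal negative charge and is bonded to the carbonyl carbon of the trifluoroacetyl group, whose three fluorine atoms stand on the carbon next to that carbonyl. N3 and N7 are the two ends of the chain, and N6 is its middle atom. The alkyne is a pyridine with an ethynyl group on the ring carbon para to the ring nitrogen. Of the two triple-bonded carbons, C5 is bonded to the pyridine ring and C2 bears a hydrogen. Two bonds form. N3-C2 forms at the hydrogen-bearing end of the alkyne, and N7-C5 forms at the end that carries the pyridine ring. N3-N6 drops to a single bond. C2-C5, a triple bond in the alkyne, drops to a double bond. The product is a neutral five-membered ring of three adjacent nitrogen atoms and two carbon atoms, in which C5 bears the pyridine ring, C2 its hydrogen, N3 and N6 their methyl groups, and N7 the trifluoroacetyl group. Counted from the separated molecules: electronic energies, gas phase, geometries from B3LYP-D3(BJ)/def2-SVP throughout. 15.2 kcal/mol at B3LYP/def2-SVP, 5.8 kcal/mol at B3LYP-D3(BJ)/def2-SVP: this step's barrier moves by -9.4 kcal/mol between the two. That move has a median of -8.8 kcal/mol in its class (255 steps computed alike) and runs from -10.2 kcal/mol to -7.4 kcal/mol in eight of ten: this step lies inside that span. In eight of ten or more of these steps the class's median, added to the barrier at B3LYP/def2-SVP, gave the barrier at B3LYP-D3(BJ)/def2-SVP to within 1.4 kcal/mol: on a next step of the class computed alike allow for that much. Tried on this step: 6.4 kcal/mol expected, 5.8 kcal/mol found at B3LYP-D3(BJ)/def2-SVP: off by 0.6 kcal/mol, inside the allowance. With the geometries unchanged, a better level, ωB97M-V/def2-TZVP, gives this step a barrier of 12.8 kcal/mol.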